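`CCC(=O)/[CH:6]=[CH:1]/[CH2:4][Se@:7](C)=[O:9]`

Two groups flank the reacting stretch of this chain, a ketone carbonyl on C6 and a selenoxide on C4: `CCC(=O)/[CH:6]=[CH:1]/[CH2:4][Se@:7](C)=[O:9]>>CCC(=O)[C@@H:6]([CH:1]=[CH2:4])[O:9][Se:7]C`. The step drawn here, read from left to right, is a [2,3]-sigmatropic rearrangement of an allylic sulfoxide or selenoxide (the Mislow-Evans type).

The reactant is an open-chain ketone with an ethyl group on one side of its carbonyl and, on the other, the double bond between C6 and C1, drawn trans, with one hydrogen on each of these two carbons. C4 is a methylene group linking C1 to Se7. Se7 carries a methyl group and the doubly bonded O9, and it is drawn as a stereocentre. The product is an open-chain ketone in which C6 carries a hydrogen, the carbonyl group, O9 and a vinyl group made of C1 and C4, with C4 as its methylene end. C6 is a stereocentre here. O9 links C6 to Se7, and Se7 bears a methyl group. C6-O9 forms and C4-Se7 breaks. C1-C4 rises to a double bond, while C6-C1 and Se7-O9 each drop to a single bond. At the transition state, C6, C1, C4, Se7 and O9 form a ring of five atoms, and its shape is s-cis, with the oxygen of the carbonyl group on C6 on the same side of its bond to C6 as the double bond C6-C1.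

The geometries come from B3LYP-D3(BJ)/def2-SVP and stay the same at both levels; a reaction energy is the difference between the reactant and the product, each at its lowest located minimum; the energies are electronic, in the gas phase. At B3LYP-D3(BJ)/def2-SVP this step's reaction energy is -12.2 kcal/mol; at ωB97M-V/def2-TZVP it is -10.5 kcal/mol; the shift is +1.7 kcal/mol. Among the 139 steps counted for this class, the same change of level shifts the reaction energy by +8.8 kcal/mol in the median, by +2.1 kcal/mol to +10.7 kcal/mol in eight of ten; this step, one of those counted, lies under that span. For a further step of this class, the reaction energy at ωB97M-V/def2-TZVP is estimated as the one at B3LYP-D3(BJ)/def2-SVP plus 8.8 kcal/mol, give or take 6.7 kcal/mol, as far as that span reaches from the median; what the margin covers is the shift's spread among the counted steps, not the error of either level. Applied to this step, the rule turns -12.2 kcal/mol into -3.4 kcal/mol (plus 8.8 kcal/mol); the calculation at ωB97M-V/def2-TZVP has -10.5 kcal/mol, a gap of 7.1 kcal/mol, outside the margin.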